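Start with the ring of atoms in which the bonds change, and take its members from the structures: `[N-:7]=[N+:2]=[O:6].COC(=O)[C:8](CO)=[CH2:5]>>COC(=O)[C@@:8]1(CO)[O:6][N:2]=[N:7][CH2:5]1`. At the saddle point that ring has five atoms: O6, N2, N7, C5 and C8.

The step drawn here, read from left to right, is a 1,3-dipolar cycloaddition of nitrous oxide to an alkene.

What are you looking at on the left of the arrow? The first molecule is nitrous oxide, a chain of three atoms with N2 in the middle, N7 at one end and O6 at the other. As drawn, N7 carries a negative formal charge and N2 a positive one, and each of the two bonds in the chain is a double bond. Nitrous oxide has no substituents, so its two reacting ends are N7 and O6 themselves.

The second molecule is the alkene, and its double bond is C8-C5. What sits on those two carbons? C5 is a methylene end, with two hydrogens. C8 bears both substituents: a methyl ester, attached through its carbonyl carbon, and a hydroxymethyl group, attached through its carbon. The hydroxyl oxygen and the carbonyl oxygen therefore each stand two bonds from C8, and neither of them is one of the reacting atoms.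

Which bonds form? There are two: O6-C8 and N7-C5. Read that as a pairing of ends. The oxygen end of nitrous oxide goes to the substituted carbon, and the terminal nitrogen goes to the methylene end.

And what happens to the bonds already there? O6-N2 drops to a single bond, and C8-C5 drops to a single bond. N7-N2 is drawn as a double bond on both sides of the arrow. No bond is drawn as broken, so both molecules stay whole and are joined at two points.

Now read the product on the right. Going round its ring, you pass C8, O6, N2, N7 and C5, and then return to C8. The formal charges of nitrous oxide are gone, and the product is drawn neutral. C5 is still a methylene, now standing between N7 and C8. C8 now has four different neighbours: O6, C5, the ester carbon and the hydroxymethyl carbon. It is drawn as a stereocentre, and the ester and hydroxymethyl groups themselves come through the step unchanged.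

Energies are electronic, at B3LYP-D3(BJ)/def2-SVP in the gas phase, counted from the complex of the two partners; how far a bond has come means the share made of its change in Wiberg bond order between the path's two ends. This step's barrier is 27.3 kcal/mol and its reaction energy -2.3 kcal/mol. The saddle point has O6-C8 at 2.13 Å (bond order 0.29) and N7-C5 at 1.93 Å (bond order 0.49). On the mean the two forming bonds have come 40% of their way at the saddle point; the 71 steps of its class computed alike show a median of 42%, eight of ten between 39% and 46%: this step lies at the lower edge of that span. Halved at the median of their reaction energies, +0.9 kcal/mol, these steps show a median of 40% at the saddle points of the half with the lower reaction energies and of 44% in the other half: in this class the bonds have come less far at the saddle points of the steps with the lower reaction energies; this step is of the half with the lower reaction energies. Beside two other classes computed alike, from the most downhill on, each with its median reaction energy and the median of how far the bonds have come at its saddle points: 233 steps of the kind a 1,3-dipolar cycloaddition of a diazo compound to an alkyne: -44.0 kcal/mol, 27%; 43 steps of the kind a retro-Diels-Alder loss of an alkene from a bicyclooctadiene to an arene: -10.3 kcal/mol, 50%; this step's own class, 71 steps: +0.9 kcal/mol, 42%. At the more reliable ωB97M-V/def2-TZVP the median reaction energy for this step's class would be about -5 kcal/mol in place of +0.9 kcal/mol, so over half of the steps counted for it are downhill, not uphill.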